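The bonds to make and break in `Br[C:5]#[N+:3][O-:6].CS(=O)(=O)/[N:7]=[CH:1]/C>>CS(=O)(=O)[N:7]1[C:5](Br)=[N:3][O:6][C@H:1]1C` are these: C5-N7 forms, O6-C1 forms, C5-N3 drops to a double bond, and N7-C1 drops to a single bond. As drawn, from left to right, this step is a 1,3-dipolar cycloaddition of a nitrile oxide to an imine. The three-atom partner, `Br[C:5]#[N+:3][O-:6]`, is a chain with bromine on C5, a triple bond from C5 to N3, and O6 on N3; N3 carries the positive formal charge and O6 the negative one. The imine, `CS(=O)(=O)/[N:7]=[CH:1]/C`, has a double bond from N7 to C1. A methanesulfonyl group sits on N7, and a methyl group and a hydrogen sit on C1. The two ends of the chain, C5 and O6, reach the two atoms of the imine double bond, with C5 going to N7 and O6 going to C1. What is new in `CS(=O)(=O)[N:7]1[C:5](Br)=[N:3][O:6][C@H:1]1C` is a five-membered ring with no formal charges. C5 now bears bromine, N3 and N7, and C1 now bears O6, N7, methyl and hydrogen as a stereocentre. Both barriers are electronic energies in the gas phase, counted from the separated molecules, on geometries from B3LYP-D3(BJ)/def2-SVP. 3.2 kcal/mol at B3LYP-D3(BJ)/def2-SVP, 8.6 kcal/mol at ωB97M-V/def2-TZVP: this step's barrier moves by +5.4 kcal/mol between the two. Over 76 steps of the class, computed alike, that change has a median of +4.3 kcal/mol; its middle eight tenths run from +3.4 kcal/mol to +5.4 kcal/mol: this step lies at the upper edge of that span. What carries over to a next step computed alike is the barrier at B3LYP-D3(BJ)/def2-SVP plus the class's median, with an allowance of 1.1 kcal/mol, as an estimate of the barrier at ωB97M-V/def2-TZVP: it held in eight of ten or more of these steps. If nothing is added, this step's barrier at B3LYP-D3(BJ)/def2-SVP is 5.4 kcal/mol off the one at ωB97M-V/def2-TZVP; with the median added the sum reads 7.5 kcal/mol and misses by 1.1 kcal/mol: within the allowance. This step is not among the 76 steps counted.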